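When `CSO` adds across the triple bond of `C#Cc1ccc(OC)cc1`, which carbon takes the sulfur, how high is the barrier on each path, and what goes with the lower barrier?

Both paths start from the same two molecules, `COc1ccc([C:3]#[CH:1])cc1` and `C[S:4][OH:5]`. In the one molecule, C3 carries the ring with its methoxy group, C1 carries one hydrogen, and the triple bond joins C1 and C3. In the other, S4 carries a methyl group and O5, and O5 carries H5. On both paths two bonds form and one breaks, all in the same step: sulfur goes onto one carbon of the triple bond, H5 goes onto the other, and O5-H5 breaks. O5 stays on S4 in both products, with S4-O5 going from a single to a double bond, and the triple bond between C1 and C3 becomes a double bond. The ring, its methoxy group and the methyl group on sulfur take part in no drawn bond change on either path.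

The paths differ in which carbon takes which atom. The ring-bearing carbon of the triple bond is the more substituted one, and the hydrogen-bearing carbon is the less substituted one. One path is drawn as `COc1ccc([C:3]#[CH:1])cc1.C[S:4][OH:5]>>COc1ccc(/[CH:3]=[CH:1]/[S@:4](C)=[O:5])cc1`: C1-S4 forms and C3-H5 forms, and the product `COc1ccc(/[CH:3]=[CH:1]/[S@:4](C)=[O:5])cc1` has H5 and the ring on C3. The other path is drawn as `COc1ccc([C:3]#[CH:1])cc1.C[S:4][OH:5]>>COc1ccc([C:3](=[CH2:1])[S@@:4](C)=[O:5])cc1`: C3-S4 forms and C1-H5 forms, and the product `[CH2:1]=[C:3](c1ccc(OC)cc1)[S@@:4](C)=[O:5]` has sulfur and the ring on C3, with two hydrogens on C1.

Three questions stand open. How far have the new bonds come at each transition state? How high is each barrier? In what do the two transition states differ?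

Bond orders are Wiberg bond orders in the IAO basis and charges are IAO charges, at B3LYP-D3(BJ)/def2-SVP. Take the path with sulfur on C1. C1-S4 has made 47% of its change in bond order at the transition state of the sulfur at less substituted carbon path, and C3-H5 has made 35% of its change in bond order. The hydrogen passes from O5 to C3 on this path, and at the transition state of the sulfur at less substituted carbon path, O5-H5 and C3-H5 are about equally far along. Now the path with sulfur on C3. C3-S4 has made 41% of its change in bond order at the transition state of the sulfur at more substituted carbon path, and C1-H5 has made 40% of its change in bond order. Here the hydrogen passes from O5 to C1, and O5-H5 and C1-H5 are about equally far along at the transition state of the sulfur at more substituted carbon path.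

With both transition states described, the energies come next. Read every energy as electronic energy at ωB97M-V/def2-TZVP on geometries from B3LYP-D3(BJ)/def2-SVP in the gas phase unless the sentence names something else, and every barrier as measured from the separated molecules. How high do the two paths go? In the calculation, going from the sulfur at more substituted carbon path to the sulfur at less substituted carbon path raises the barrier in electronic energy above the separated molecules at ωB97M-V/def2-TZVP//B3LYP-D3(BJ)/def2-SVP in the gas phase by 2.3 kcal/mol, from 12.7 kcal/mol to 15.0 kcal/mol. The sulfur at more substituted carbon path is favoured over the sulfur at less substituted carbon path, of the paths computed. A second pair of computed barriers stands beside these: the barrier in electronic energy above the separated molecules at B3LYP-D3(BJ)/def2-SVP in the gas phase on the sulfur at less substituted carbon path, 9.5 kcal/mol, is higher than that on the sulfur at more substituted carbon path, 6.3 kcal/mol. For the two products, the calculation finds that the reaction energy in electronic energy between the separate, relaxed molecules of the two sides at ωB97M-V/def2-TZVP//B3LYP-D3(BJ)/def2-SVP in the gas phase on the sulfur at more substituted carbon path, -31.3 kcal/mol, and that on the sulfur at less substituted carbon path, -31.2 kcal/mol, are about the same.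

What differs at the transition states? On the hydrogen, the two paths are about the same in the share of its change in bond order that O5-H5 has made, the charge on O5 and the charge on H5, all at the transition state. The two carbons of the triple bond are the next place to look. With sulfur on C1, the transition state has -0.23 e on C1 at the transition state of the sulfur at less substituted carbon path and -0.18 e on C3. With sulfur on C3, it has -0.35 e on C1 at the transition state of the sulfur at more substituted carbon path and -0.02 e on C3. There remains the sulfur atom, which takes a carbon partner on both paths. The charge on S4 at the transition state of the sulfur at less substituted carbon path, 0.64 e, is more positive than that at the transition state of the sulfur at more substituted carbon path, 0.60 e. Does the charge on S4 at the transition state go along with the barrier here? In this pair the lower barrier in electronic energy above the separated molecules at ωB97M-V/def2-TZVP//B3LYP-D3(BJ)/def2-SVP in the gas phase goes with the less positive charge on S4 at the transition state.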